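In `[CH:7]#[N+:1][O-:3].FC(F)(F)[C:6]#[N:9]>>FC(F)(F)[c:6]1[o:3][n:1][cH:7][n:9]1`, a hydrogen sits on the reacting carbon C7, and a trifluoromethyl group sits on the reacting carbon C6. As drawn, from left to right, this step is a 1,3-dipolar cycloaddition of a nitrile oxide to a nitrile.

What does each molecule consist of? The nitrile oxide `[CH:7]#[N+:1][O-:3]` is a chain of three heavy atoms, with N1 standing between C7 and O3. C7 bears the hydrogen and is triply bonded to N1. N1 carries a formal positive charge and is singly bonded to O3, which carries a formal negative charge. The nitrile `[N:9]#[C:6]C(F)(F)F` has a triple bond between C6 and N9. C6 bears the trifluoromethyl group, and N9 bears no group at all.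

Which atoms become bonded across the two molecules? The labels pair the ends of the nitrile oxide with the ends of the nitrile: C7 goes with N9, and O3 goes with C6. Two bonds form, C7-N9 and O3-C6. Each joins an end of the chain to an end of the triple bond of the nitrile.

What becomes of the bonds that are already there? Both triple bonds are affected. C7-N1 drops to a double bond. N9-C6 drops to a double bond. N1-O3 is drawn as a single bond on both sides of the arrow.

What is new in the product? The product `FC(F)(F)[c:6]1[n:9][cH:7][n:1][o:3]1` has a five-membered ring of C7, N1, O3, C6 and N9. It carries no formal charge on any atom, and it bears the hydrogen on C7 and the trifluoromethyl group on C6.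

Both barriers count from the separated molecules, at B3LYP-D3(BJ)/def2-SVP in the gas phase, with geometries and harmonic frequencies of that level; in this class two molecules meet at the saddle point. Zero-point energy is what a molecule's vibrations keep at absolute zero; a barrier takes in its change from starting point to saddle point. In electronic energy 10.6 kcal/mol, with zero-point energy 12.0 kcal/mol: this reaction's correction comes to +1.4 kcal/mol. 56 reactions counted for the class: a median correction of +0.7 kcal/mol, four in five between +0.4 kcal/mol and +1.2 kcal/mol. What to try on a further reaction of the class: add 0.7 kcal/mol, allow a margin of 0.5 kcal/mol; at least four cases in five stayed inside that. Here: 10.6 kcal/mol plus 0.7 kcal/mol makes 11.3 kcal/mol, against 12.0 kcal/mol computed: 0.7 kcal/mol apart, outside the margin.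

How often such an estimate holds was counted on some computed cases of the class; for further cases it may hold less often.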